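Which bonds have to be made and broken in `C[BH-:1](C)[N+:7](c1ccco1)=[C:3](C)C>>C[B:1](C)[N:7](c1ccco1)[CH:3](C)C`? H1-C3 forms and B1-H1 breaks. Now read the left side with me. What does boron B1 carry? It holds two methyl groups, H1 and N7, and it bears the formal negative charge. N7 bears the formal positive charge, holds a furan ring and is drawn double to C3, which carries two methyl groups of its own. And what do you find on the right side? The former H1 stands on C3, C3-N7 drops to a single bond, and both formal charges are gone. B1 now has three neighbours, N7 has three and C3 has four.

The step drawn here, read from left to right, is a hydride shift from boron to carbon in the Lewis adduct of a borane and an imine. The step starts from the Lewis adduct of the borane and the imine, and the B-N bond stays; the saddle point and the path are computed here for that adduct alone, in the gas phase.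

Where do the structures come from? The saddle point and the minima on both sides were optimised at B3LYP-D3(BJ)/def2-SVP. Each of the four other levels you meet in this case is a single point on those geometries. That leaves you with some open questions. How high is the barrier for taking H1 from B1 to C3? How far does that number differ from one level to another? And what becomes of the reaction energy? Energies are given in electronic energy at B3LYP-D3(BJ)/def2-SVP in the gas phase and a barrier is counted from the reactant at its lowest located minimum, unless something else is named.

Take the shifts one at a time, beginning with the first single point: going from B3LYP-D3(BJ)/def2-SVP to B3LYP-D3(BJ)/def2-TZVP//B3LYP-D3(BJ)/def2-SVP, in electronic energy in the gas phase, moves the barrier, counted from the reactant at its lowest located minimum, by 0.9 kcal/mol: the two values count as about the same. Now the second: going from B3LYP-D3(BJ)/def2-SVP to M06-2X/6-311+G(d,p)//B3LYP-D3(BJ)/def2-SVP, in electronic energy in the gas phase, moves the barrier, counted from the reactant at its lowest located minimum, by 0.6 kcal/mol: the two values count as about the same. On to the third: going from B3LYP-D3(BJ)/def2-SVP to ωB97X-D/def2-SVP//B3LYP-D3(BJ)/def2-SVP, in electronic energy in the gas phase, moves the barrier, counted from the reactant at its lowest located minimum, by 0.9 kcal/mol: the two values count as about the same. And for the fourth, going from B3LYP-D3(BJ)/def2-SVP to ωB97X-D/def2-TZVP//B3LYP-D3(BJ)/def2-SVP, in electronic energy in the gas phase, raises the barrier, counted from the reactant at its lowest located minimum, by 1.7 kcal/mol.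

What about the barriers themselves? Level after level on the same structures (the saddle point and the minima on both sides, from B3LYP-D3(BJ)/def2-SVP), the barrier in electronic energy above the reactant at its lowest located minimum in the gas phase reads 20.0 kcal/mol at B3LYP-D3(BJ)/def2-SVP, 20.9 kcal/mol at B3LYP-D3(BJ)/def2-TZVP, 20.6 kcal/mol at M06-2X/6-311+G(d,p), 20.9 kcal/mol at ωB97X-D/def2-SVP and 21.7 kcal/mol at ωB97X-D/def2-TZVP.

Now the reaction energies, taken in the same order of levels. You start from a -35.5 kcal/mol reaction energy in electronic energy between the reactant and the product, each at its lowest located minimum at B3LYP-D3(BJ)/def2-SVP in the gas phase. The first single point brings a -34.2 kcal/mol reaction energy in electronic energy between the reactant and the product, each at its lowest located minimum at B3LYP-D3(BJ)/def2-TZVP//B3LYP-D3(BJ)/def2-SVP in the gas phase. Next stands a -37.7 kcal/mol reaction energy in electronic energy between the reactant and the product, each at its lowest located minimum at M06-2X/6-311+G(d,p)//B3LYP-D3(BJ)/def2-SVP in the gas phase. The third single point brings a -38.5 kcal/mol reaction energy in electronic energy between the reactant and the product, each at its lowest located minimum at ωB97X-D/def2-SVP//B3LYP-D3(BJ)/def2-SVP in the gas phase. And the fourth brings a -36.8 kcal/mol reaction energy in electronic energy between the reactant and the product, each at its lowest located minimum at ωB97X-D/def2-TZVP//B3LYP-D3(BJ)/def2-SVP in the gas phase.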